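Start with what hangs on the reacting atoms. In `FC(F)(F)[C:2]#[N+:4][O-:1]` the carbon C2 carries a trifluoromethyl group and is triple-bonded to N4, which has a formal plus charge. N4 is singly bonded to O1, which has a formal minus charge. The reacting part of this small molecule is therefore a chain of three atoms, C2, N4 and O1, and its one substituent is the trifluoromethyl group on C2.

The other partner is the bromoquinone `O=C1C=C(Br)C(=O)[CH:5]=[CH:7]1`, a six-membered ring with two carbonyl groups and two carbon-carbon double bonds. One of these double bonds has a bromine on one carbon and a hydrogen on the other. The second double bond is C7-C5, and each of its carbons has one hydrogen and a carbonyl carbon as ring neighbour. The carbonyl group beside C5 is also bonded to the carbon that bears the bromine. The carbonyl group beside C7 is bonded to the ring carbon that bears a hydrogen.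

The chain adds across C7-C5 in one step. C2-C7 forms at one end and O1-C5 forms at the other, while C7-C5 drops to a single bond and C2-N4 goes from a triple to a double bond.

The product is `O=C1C=C(Br)C(=O)[C@@H:5]2[O:1][N:4]=[C:2](C(F)(F)F)[C@H:7]12`, in which a new five-membered ring is fused to the six-membered ring. Going round the new ring, the atoms are O1, N4, C2, C7 and C5. The trifluoromethyl group stays on C2, and C5 and C7 each keep their hydrogen. Both carbonyl groups remain in the six-membered ring, and the bromine stays on its carbon, in the double bond that takes no part. That carbon is separated from C5, the carbon now bearing O1, by one carbonyl group.

This reaction's class has a card, which rests on 54 reactions of our own computing; each is, as drawn, a 1,3-dipolar cycloaddition of a nitrile oxide to an alkene, and has a path that joins its two ends; all of them pair a nitrile oxide with a doubly activated cyclic alkene; the same holds of this reaction, which is not one of them. The level is ωB97M-V/def2-TZVP//B3LYP-D3(BJ)/def2-SVP in the gas phase, the energies are electronic, and a barrier counts from the separated molecules. From 5.1 kcal/mol to 12.6 kcal/mol run the middle eight tenths of the card's barriers; their median, 7.4 kcal/mol, is what the card estimates for this reaction. How far such an estimate carries, the members show: left out in turn and given the median of the others, they are missed by 2.3 kcal/mol on the mean; for 56% of them the estimate lies within two kcal/mol. This reaction's barrier from the calculation itself is 10.4 kcal/mol. Against the card's middle eight tenths this barrier lies inside the span. The estimate came out 3.0 kcal/mol too low, a miss larger than the card's mean error of 2.3 kcal/mol. At the saddle point, for C2-C7 eight of ten of the card's reactions have 2.11 Å to 2.24 Å; their median, the estimate, is 2.16 Å, and the calculation gives 2.15 Å, 0.01 Å from it; for O1-C5 eight of ten of the card's reactions have 2.20 Å to 2.38 Å; their median, the estimate, is 2.29 Å, and the calculation gives 2.37 Å, 0.08 Å from it. O1-C5 is the longer of the two forming bonds in the card's estimate and in the calculation alike. The saddle point is early, judged by how far the bond changes have come.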